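In `COC(=O)[C:4]#[N+:5][N-:6]C` the ester group sits on C4, joined through its carbonyl carbon, and a methyl group sits on N6. The same molecule has a triple bond between C4 and N5, a formal positive charge on N5 and a formal negative charge on N6. In `Br[C:7]#[CH:9]` a bromine sits on C7 and a hydrogen on C9, and these two carbons share a triple bond. The right-hand side of the reaction is `COC(=O)[c:4]1[n:5][n:6](C)[c:7](Br)[cH:9]1`. As drawn, from left to right, this step is a 1,3-dipolar cycloaddition of a nitrile imine to an alkyne.

The nitrile imine brings three reacting atoms, C4, N5 and N6, and the alkyne brings two, C7 and C9. Two bonds form, both between the two molecules. C4-C9 forms between the carbon with the ester group and the alkyne carbon with the hydrogen. N6-C7 forms between the nitrogen with the methyl group and the alkyne carbon with the bromine. N5 takes no new partner and stands between C4 and N6 on both sides of the arrow. At the saddle point the five reacting atoms form a ring. No bond breaks, and no atom leaves. C4-N5 and C9-C7, each triple as drawn on the left, are drawn as ring bonds on the right.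

The product is new in its five-membered ring, closed by the two new bonds, and it carries no formal charges. In it C4 bears the ester group, N6 the methyl group, C7 the bromine and C9 the hydrogen, while N5 bears no substituent.

Both barriers count from the separated molecules, at B3LYP-D3(BJ)/def2-SVP in the gas phase, with geometries and harmonic frequencies of that level; in this class two molecules meet at the saddle point. Zero-point energy is what a molecule's vibrations keep at absolute zero; a barrier takes in its change from starting point to saddle point. In electronic energy 3.7 kcal/mol, with zero-point energy 4.1 kcal/mol: this reaction's correction comes to +0.4 kcal/mol. 108 reactions of the class are counted: their median correction is +0.8 kcal/mol, and four of five run from +0.5 kcal/mol to +1.1 kcal/mol. What to try on a further reaction of the class: add 0.8 kcal/mol, allow a margin of 0.3 kcal/mol; at least four cases in five stayed inside that. 3.7 kcal/mol plus 0.8 kcal/mol makes 4.5 kcal/mol; computed: 4.1 kcal/mol; the gap, 0.4 kcal/mol, lies outside the margin.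

How often such an estimate holds was counted on some computed cases of the class; for further cases it may hold less often.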